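I read the structures before anything else. One molecule is `[CH:6]#[N+:5][NH-:3]`. C6 carries one hydrogen and no other group. N5 stands in the middle with a formal plus charge and no hydrogen. N3 carries one hydrogen and a formal minus charge. So neither end of this chain has a substituent beyond hydrogen.

The other molecule is `COC(OC)[C:7]#[CH:2]`. C7 and C2 are joined by a triple bond. C2 is the terminal carbon and carries one hydrogen. C7 carries the only real group in the system: a carbon with one hydrogen and two methoxy groups. That group stays on C7 whatever happens.

Now the fork. The chain has two ends, C6 and N3. The alkyne has two ends, C7 and C2. Two pairings are possible, and I write both down. One is drawn as `[CH:6]#[N+:5][NH-:3].COC(OC)[C:7]#[CH:2]>>COC(OC)[c:7]1[nH:3][n:5][cH:6][cH:2]1`. Here C6-C2 forms and N3-C7 forms, and the ring closes to `COC(OC)[c:7]1[cH:2][cH:6][n:5][nH:3]1`. This is the substituted carbon at nitrogen path. In the other pairing, the substituted carbon at carbon path, C6-C7 forms and N3-C2 forms, and the ring closes to `COC(OC)[c:7]1[cH:6][n:5][nH:3][cH:2]1`. Each path makes two new bonds. Each product has a five-membered ring with N3 and N5 side by side.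

What would one expect from the structures alone? The forecaster reasoned that C6 would be the more nucleophilic end of the chain, with the larger share of its high-lying filled orbital. It reasoned that the substituent would polarize the triple bond and make C2 the larger site in the empty orbital of the alkyne. It thought that C2 would also be the more exposed site for attack. The forecaster argued that pairing C6 with C2 would suit the orbital coefficients at both ends. It judged that the opposite pairing would go against the orbital polarization. The forecaster expected that the substituted carbon at nitrogen path would have the lower barrier.

Now the barriers. Unless something else is named, barriers are counted from the separated molecules and given in electronic energy, in the gas phase, at ωB97M-V/def2-TZVP//B3LYP-D3(BJ)/def2-SVP. The blind forecast that the substituted carbon at nitrogen path would have the lower barrier does not hold: the barrier in electronic energy above the separated molecules at ωB97M-V/def2-TZVP//B3LYP-D3(BJ)/def2-SVP in the gas phase on the substituted carbon at nitrogen path, 6.4 kcal/mol, and that on the substituted carbon at carbon path, 6.6 kcal/mol, are about the same.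

Next, the geometry. Each saddle point has the reacting atoms in a ring of five atoms. The optimised structure on the one branch has C6-C2 at 2.38 Å and N3-C7 at 2.36 Å at the transition state of the substituted carbon at nitrogen path. The other branch shows C6-C7 at 2.30 Å and N3-C2 at 2.45 Å at the transition state of the substituted carbon at carbon path.

I put the two barriers side by side now, and I commit. The barrier in electronic energy above the separated molecules at ωB97M-V/def2-TZVP//B3LYP-D3(BJ)/def2-SVP in the gas phase of the substituted carbon at carbon path and that of the substituted carbon at nitrogen path lie 0.2 kcal/mol apart, which counts as about the same. The substituted carbon at nitrogen path and the substituted carbon at carbon path lie too close to name a winner.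

My next question: how far have the new bonds come at these saddle points? The bond orders are of Wiberg's kind, in the IAO basis, at B3LYP-D3(BJ)/def2-SVP. C6-C2 and N3-C7 are about equally far along at the transition state of the substituted carbon at nitrogen path. At the transition state of the substituted carbon at carbon path, C6-C7 and N3-C2 are about equally far along. I check the position along the whole path next. The transition state is early in both paths. Then I set the two saddle points beside each other. The two paths are about the same in the mean share of their change in bond order that the two forming bonds have made and the synchronicity, all at the transition state.

That leaves the product end. In `COC(OC)[c:7]1[cH:2][cH:6][n:5][nH:3]1` C7 is bonded to N3. In `COC(OC)[c:7]1[cH:6][n:5][nH:3][cH:2]1` C7 is bonded to C6 and C2. The reaction energy in electronic energy between the separate, relaxed molecules of the two sides at ωB97M-V/def2-TZVP//B3LYP-D3(BJ)/def2-SVP in the gas phase on the substituted carbon at nitrogen path, -115.4 kcal/mol, is lower than that on the substituted carbon at carbon path, -114.2 kcal/mol.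

One check remains: the barriers at the level of the geometries. The barrier in electronic energy above the separated molecules at B3LYP-D3(BJ)/def2-SVP in the gas phase on the substituted carbon at nitrogen path, 3.1 kcal/mol, and that on the substituted carbon at carbon path, 3.6 kcal/mol, are about the same.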